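Two bonds have to be made in `O=C1CC[N+:3](=[CH2:5])[N-:1]1.COC(=O)O[CH:8]=[CH2:7]>>COC(=O)O[C@H:8]1[CH2:5][N:3]2CCC(=O)[N:1]2[CH2:7]1`: C5-C8 closes and N1-C7 closes. None has to be broken, but C5-N3 drops to a single bond and C8-C7 drops to a single bond.

What kind of step is this? The step drawn here, read from left to right, is a 1,3-dipolar cycloaddition of an azomethine imine to an alkene.

Now read the two partners one at a time, and keep the labels in front of you. The left-hand partner is `O=C1CC[N+:3](=[CH2:5])[N-:1]1`. Walk round its ring and you meet N1, the carbonyl carbon, two methylene carbons and N3, and N3 is bonded back to N1. That ring has five atoms. N1 carries the negative formal charge and stands next to the carbonyl carbon. N3 carries the positive formal charge and holds C5, a methylene end, by the double bond drawn between them.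

The right-hand partner is `COC(=O)O[CH:8]=[CH2:7]`. Its double bond runs from C8 to C7. C8 carries one hydrogen and the methoxycarbonyloxy group, attached through an oxygen, and C7 is a bare methylene end.

Now match the ends. C5 pairs with C8, the substituted carbon, and N1 pairs with C7, the methylene end. The new ring runs C5, N3, N1, C7, C8 and back to C5. The product is `COC(=O)O[C@H:8]1[CH2:5][N:3]2CCC(=O)[N:1]2[CH2:7]1`. It has two five-membered rings, and they share the nitrogen-nitrogen bond. C8 keeps the methoxycarbonyloxy group and is now a ring carbon. Neither N1 nor N3 carries a formal charge in the product. The transition state of this path has the exo shape.

Two conventions, then. Unless something else is named, barriers are counted from the complex of the two partners and given in electronic energy, in the gas phase, at B3LYP-D3(BJ)/def2-SVP. By bond order is meant the Wiberg bond order in the IAO basis, by charge the IAO charge.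

Now watch C5 and C8, and N1 and C7, in the calculation: at 3% of the stretch of the path in which the bonds change, the electronic energy at B3LYP-D3(BJ)/def2-SVP in the gas phase is 6.5 kcal/mol above the complex of the two partners, with C5-C8 at 2.76 Å (bond order 0.05), N1-C7 at 2.63 Å (0.06).

Where does the transition state lie? The transition state lies at 47% of the stretch of the path in which the bonds change. Look at C5, C8, N1 and C7 there: at 47% of the stretch of the path in which the bonds change, the electronic energy at B3LYP-D3(BJ)/def2-SVP in the gas phase is 16.1 kcal/mol above the complex of the two partners, with C5-C8 at 2.15 Å (bond order 0.40), N1-C7 at 2.20 Å (0.34).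

How high is the barrier? The calculation gives a barrier of 16.1 kcal/mol in electronic energy above the complex of the two partners at B3LYP-D3(BJ)/def2-SVP in the gas phase. Right beside it stands a barrier of 18.3 kcal/mol in electronic energy above the complex of the two partners at ωB97M-V/def2-TZVP//B3LYP-D3(BJ)/def2-SVP in the gas phase.

Is this transition state early or late? At the transition state the two forming bonds stand, on average, at 38% of their change in bond order; under 40% counts as early and over 60% as late, so it is early; the per cent of the stretch measures something else, the place on the way.

The path has a single stage.

From the point at 47% of the stretch of the path in which the bonds change, the energy has 48.4 kcal/mol yet to fall to the minimum at the product end of the path. The computed step has a -32.3 kcal/mol reaction energy in electronic energy between the minima at the two ends of the path at B3LYP-D3(BJ)/def2-SVP in the gas phase.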